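Barrier notes, starting from the drawing: `COC(=O)[c:4]1o[cH:3][cH:1][cH:9]1.C/[N:6]=[CH:2]/C1CC1>>COC(=O)[C@@:4]12O[C@@H:3]([CH:1]=[CH:9]1)[N:6](C)[C@@H:2]2C1CC1`.

In the five-membered ring of the first partner, the ring oxygen links C3 and C4. C4 carries the methyl ester group and C3 carries a hydrogen, while C1 and C9 are the two ring carbons that complete the ring between them. In the second partner, C2 is double-bonded to N6. C2 bears the cyclopropyl group and a hydrogen, and N6 bears a methyl group.

Two bonds form: C4-C2 and C3-N6. So the carbon with the ester group ends up bonded to the carbon with the cyclopropyl group, and the ring oxygen stays as a bridge between C3 and C4. C9-C1 rises to a double bond. C4-C9, C1-C3 and C2-N6 each drop to a single bond.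

The step drawn here, read from left to right, is a hetero-Diels-Alder reaction of a diene with a heterodienophile.

The saddle point is exo, with cyclopropyl as the reference group, and the reacting atoms form a ring of six atoms.

What do I need to pin down here? How high is this barrier, and which number do I mean when I write the barrier? One saddle point can carry several correct numbers.

Energies are given in electronic energy at ωB97M-V/def2-TZVP//B3LYP-D3(BJ)/def2-SVP in the gas phase and a barrier is counted from the separated molecules, unless something else is named. On that footing the step has a barrier that comes to 28.5 kcal/mol in electronic energy above the separated molecules at ωB97M-V/def2-TZVP//B3LYP-D3(BJ)/def2-SVP in the gas phase.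

Now through the kinds of energy, one at a time. Zero-point energy comes in, and the step then has a barrier that comes to 29.8 kcal/mol in electronic energy with zero-point energy above the separated molecules at ωB97M-V/def2-TZVP//B3LYP-D3(BJ)/def2-SVP in the gas phase. Enthalpy comes next, with a barrier that comes to 29.0 kcal/mol in enthalpy above the separated molecules at ωB97M-V/def2-TZVP//B3LYP-D3(BJ)/def2-SVP in the gas phase.

The free energy of activation is the difference in Gibbs free energy between the transition state and the starting point of the count.

Free energy then gives a barrier that comes to 44.1 kcal/mol in free energy (harmonic, 1 atm) above the separated molecules at ωB97M-V/def2-TZVP//B3LYP-D3(BJ)/def2-SVP in the gas phase. A second treatment of the low modes brings a barrier that comes to 44.5 kcal/mol in free energy (low modes after Grimme, 1 atm) above the separated molecules at ωB97M-V/def2-TZVP//B3LYP-D3(BJ)/def2-SVP in the gas phase. Changing the standard state leaves two values: a barrier that comes to 42.2 kcal/mol in free energy (harmonic, 1 M) above the separated molecules at ωB97M-V/def2-TZVP//B3LYP-D3(BJ)/def2-SVP in the gas phase, and a barrier that comes to 42.6 kcal/mol in free energy (low modes after Grimme, 1 M) above the separated molecules at ωB97M-V/def2-TZVP//B3LYP-D3(BJ)/def2-SVP in the gas phase.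

So far every count began at the separated molecules. The two partners also form a complex, and that minimum is a starting point of its own. Counted from there, the step has a barrier that comes to 33.8 kcal/mol in electronic energy above the complex of the two partners at ωB97M-V/def2-TZVP//B3LYP-D3(BJ)/def2-SVP in the gas phase. Back in free energy, the complex as zero gives a barrier that comes to 38.4 kcal/mol in free energy (harmonic, 1 atm) above the complex of the two partners at ωB97M-V/def2-TZVP//B3LYP-D3(BJ)/def2-SVP in the gas phase, and the second low-mode treatment gives a barrier that comes to 36.7 kcal/mol in free energy (low modes after Grimme, 1 atm) above the complex of the two partners at ωB97M-V/def2-TZVP//B3LYP-D3(BJ)/def2-SVP in the gas phase.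

How far apart do the two zeros lie in bare electronic energy?

Counted from the complex of the two partners the barrier in electronic energy at B3LYP-D3(BJ)/def2-SVP in the gas phase is 7.4 kcal/mol higher than counted from the separated molecules. One caution: in a basis of this size each partner borrows the other's basis functions once the two are close, which lowers the complex and the transition state by a few kcal/mol against the separated molecules (basis-set superposition).

To finish, where does the step lead?

The step has a reaction energy of 12.1 kcal/mol in electronic energy between the minima at the two ends of the path at B3LYP-D3(BJ)/def2-SVP in the gas phase. The path has a reaction energy of 5.3 kcal/mol in electronic energy between the minima at the two ends of the path at ωB97M-V/def2-TZVP//B3LYP-D3(BJ)/def2-SVP in the gas phase.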